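`CC[C@:6]1(c2ccccn2)[CH2:7][C:9](=O)[O:3]1`

The bonds that have to break are C7-C9 and C6-O3, in the reaction `CC[C@:6]1(c2ccccn2)[CH2:7][C:9](=O)[O:3]1>>CC[C:6](c1ccccn1)=[CH2:7].O=[C:9]=[O:3]`. As drawn, from left to right, this step is a loss of carbon dioxide from a beta-lactone ([2+2] cycloreversion to an alkene).

The reactant `CC[C@:6]1(c2ccccn2)[CH2:7][C:9](=O)[O:3]1` holds a four-membered ring of three carbons and one oxygen. Around that ring the atoms run C6, C7, C9, O3 and back to C6. C6 carries an ethyl group and a pyridine ring, attached through the ring carbon next to the pyridine nitrogen, and it is the one stereocentre of the reactant. C7 is a methylene carbon with two hydrogens. C9 is the carbonyl carbon of the ester group, double-bonded to an oxygen outside the ring and single-bonded to O3. No bond on the product side joins atoms that stood apart in the reactant. Of the ring bonds that stay, C6-C7 rises to a double bond and O3-C9 rises to a double bond. The alkene `[CH2:7]=[C:6](CC)c1ccccn1` has a methylene end at C7, and C6, now with three neighbours, is no stereocentre. The other product, `O=[C:9]=[O:3]`, is carbon dioxide, with C9 between O3 and the former carbonyl oxygen.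

The energies are electronic, in the gas phase; one set of geometries, optimised at B3LYP-D3(BJ)/def2-SVP, serves both levels; each reaction energy is taken between the separate, relaxed molecules of the two sides. This step's reaction energy is -6.8 kcal/mol at B3LYP-D3(BJ)/def2-SVP and -12.5 kcal/mol at B3LYP-D3(BJ)/def2-TZVP; that is a shift of -5.7 kcal/mol. Over 172 counted steps of this class, the median shift is -6.0 kcal/mol and eight of ten fall between -6.7 kcal/mol and -5.1 kcal/mol; among those counted, this step lies inside that span. Given a further step of the class, take 6.0 kcal/mol off the value at B3LYP-D3(BJ)/def2-SVP, and the result estimates that step's reaction energy at B3LYP-D3(BJ)/def2-TZVP, with a margin of 0.9 kcal/mol (how far that span reaches from its median); what the margin covers is the shift's spread among the counted steps, not the error of either level. Worked on this step, -6.8 kcal/mol less 6.0 kcal/mol makes -12.8 kcal/mol; the value computed at B3LYP-D3(BJ)/def2-TZVP is -12.5 kcal/mol, a gap of 0.3 kcal/mol, inside the margin.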